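The step as drawn is `Br[C:8]#[N+:4][O-:2].C[C:3](C)=[N:7]CC#N>>C[C:3]1(C)[O:2][N:4]=[C:8](Br)[N:7]1CC#N`. Which groups sit on the reacting atoms? In one molecule, `[O-:2][N+:4]#[C:8]Br`, the reacting atoms are a chain of three: C8, N4 and O2. C8 carries a bromine atom and is triply bonded to N4. N4 bears a formal positive charge, and O2, at the end of the chain, bears a formal negative charge. In the other molecule, `C[C:3](C)=[N:7]CC#N`, the reacting atoms are the two ends of a double bond, C3 and N7. C3 carries two methyl groups and no hydrogen. N7 carries a methylene group, and that methylene carries a cyano group, so one atom lies between N7 and the cyano group.

As drawn, from left to right, this step is a 1,3-dipolar cycloaddition of a nitrile oxide to an imine.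

Which bonds form? Two bonds form, one at each end of the chain. C8-N7 forms between the carbon that bears the bromine and the nitrogen of the imine. O2-C3 forms between the oxygen of the nitrile oxide and the carbon that bears the two methyl groups.

What becomes of the bonds already present between the reacting atoms? C8-N4 drops to a double bond. N7-C3 drops to a single bond. O2-N4 is drawn as a single bond on both sides of the arrow, while the formal charges on N4 and O2 are gone from the drawn product.

What does the product look like? It is `C[C:3]1(C)[O:2][N:4]=[C:8](Br)[N:7]1CC#N`, a ring of five atoms as drawn. Going round it, C3 is bonded to O2, O2 to N4, N4 by a double bond to C8, C8 to N7, and N7 back to C3. The substituents all stay in place: C3 still has its two methyl groups, C8 its bromine, and N7 its methylene group with the cyano group, which stands outside the ring.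

What is the shape of the reacting atoms on the way there? At the saddle point, C8, N4, O2, C3 and N7 form a ring of five atoms.

A path was followed from that saddle point down to both ends. How far have C8-N7 and O2-C3 come at the saddle point, and where does this step stand among its like?

Counted from the complex of the two partners, the energies are electronic, at B3LYP-D3(BJ)/def2-SVP in the gas phase; how far a bond has come is measured by the share made of its change in Wiberg bond order from end to end of the path. 12.6 kcal/mol up to the saddle point, -38.2 kcal/mol from end to end of the path. At the saddle point C8-N7 measures 2.07 Å (bond order 0.30) and O2-C3 measures 2.49 Å (bond order 0.14). 21%: so far, on the mean, the two forming bonds have come at the saddle point; over 35 steps of the class, computed alike, the median is 24%, and the middle eight tenths run from 20% to 27%: this step lies at the lower edge of that span, within a point of its end. Of these steps the half with a reaction energy of -33.2 kcal/mol or under has its saddle points at a median of 23%, the other half at 25%: in this class the bonds have come less far at the saddle points of the more downhill steps; this step is of the more downhill half. Three classes, computed alike and ordered by their median reaction energies, each with that median and, behind it, the median of how far the bonds have come at its saddle points: a Diels-Alder reaction, 3,898 steps: -35.0 kcal/mol, 35%; this step's class, 35 steps: -33.2 kcal/mol, 24%; a Cope rearrangement, 509 steps: -2.0 kcal/mol, 49%. Within 4 points of the median of this step's class: there lie eight of ten or more of its steps, and so much a next step of the class has to allow for; less far the more downhill that next step is.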